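At first sight of the structures, the forecaster thought of an ene reaction. It thought of the imine as the enophile and of the allene as the ene component. The step as drawn is `C[C:6](C)=[NH:2].C=[C:5]=[C:3](C)[CH2:9]O>>C=[C:5](/[C:3](C)=[CH:9]\O)[C:6](C)(C)[NH2:2]`. Partner A is `C=[C:5]=[C:3](C)[CH2:9]O`, which bears C3, C5, H9 and C9, and partner B is `C[C:6](C)=[NH:2]`, which bears N2 and C6.

What has to happen in the drawing? C5, the central allene carbon of partner A, meets C6 of partner B, and C6-C5 forms. H9 leaves C9 for N2, so C9-H9 breaks and N2-H9 forms. C5-C3 drops to a single bond, C3-C9 rises to a double bond, and C6-N2 drops to a single bond. The reacting atoms form a ring of six atoms.

How high should the climb be? The forecaster reasoned that attack at C5 should relieve the cumulated pi system. It reasoned that the hydroxyl group on C9 should weaken C9-H9 and lower the barrier. Against that it expected the unactivated imine and the two methyl groups on C6 to work the other way. The forecaster judged that these influences would balance at one figure for the barrier.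

How long should the changing bonds be at the transition state? The forecaster expected the two methyl groups on C6 to push C6-C5 somewhat longer than usual. It expected the hydroxyl group to assist the transfer of H9 and to set the stretch of C9-H9 accordingly.

Where should the transition state sit on the path? The forecaster reasoned that bond making and bond breaking should both be partly advanced. It expected a moderately exothermic step, and it concluded that the transition state should be central.

Now, how high is the barrier? What follows is electronic energy at ωB97M-V/def2-TZVP on geometries from B3LYP-D3(BJ)/def2-SVP in the gas phase wherever nothing else is named, with each barrier counted from the complex of the two partners. With the saddle point and the minima on both sides kept as optimised at B3LYP-D3(BJ)/def2-SVP, the barrier in electronic energy above the complex of the two partners in the gas phase comes to 32.8 kcal/mol at B3LYP-D3(BJ)/def2-SVP, 40.3 kcal/mol at M06-2X/def2-TZVP and 41.5 kcal/mol at ωB97M-V/def2-TZVP. The blind forecast of 31.0 kcal/mol for the barrier in electronic energy above the complex of the two partners at ωB97M-V/def2-TZVP//B3LYP-D3(BJ)/def2-SVP in the gas phase came out 10.5 kcal/mol too low.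

And where does the path come to rest? The calculation gives a reaction energy in electronic energy between the minima at the two ends of the path at ωB97M-V/def2-TZVP//B3LYP-D3(BJ)/def2-SVP in the gas phase that comes to -26.5 kcal/mol.

How far apart do the reacting atoms stand at the saddle point? The new carbon-carbon bond has a C6-C5 distance of 1.55 Å at the product end of the path, and the optimised saddle point has a C6-C5 distance of 2.52 Å at the transition state. The forecast of 2.15 Å for C6-C5 came out 0.37 Å too short.

What of the hydrogen on its way across? The bond to C9 starts from a C9-H9 distance of 1.10 Å at the reactant end of the path and stands at a C9-H9 distance of 1.45 Å at the transition state. For C9-H9, the forecast of 1.35 Å for C9-H9 came out 0.10 Å too short, which counts as a hit. On the receiving side, the computed path has an N2-H9 distance of 1.25 Å, on the way to an N2-H9 distance of 1.02 Å at the product end of the path.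

Where on the path, then, does the saddle point sit? By bond order is meant the Wiberg bond order in the IAO basis, by charge the IAO charge, at B3LYP-D3(BJ)/def2-SVP. The three bonds that form or break carry a bond order of 0.22 for C6-C5 at the transition state, a bond order of 0.52 for N2-H9 and a bond order of 0.37 for C9-H9. Set against the two ends of the path, C6-C5 stands at 23% of its change in bond order, and N2-H9 stands at 55% of its change in bond order. For the bond that breaks, C9-H9 stands at 60% of its change in bond order. On average the three forming and breaking bonds stand at 46% of their change in bond order. The blind forecast that the transition state would be central holds: this is a central transition state.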